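What stands at the reacting atoms in `C[N:4](O)[CH3:6].N[CH:9]=[CH2:1]>>C[N:4](O)[CH:9](N)[CH2:1][CH3:6]`? N4 carries a hydroxyl group and two methyl groups, one of which is C6, and C9 carries an amino group and is double-bonded to the terminal methylene carbon C1.

This step is classed by the bonds that change in it: a carbon-carbon bond forms, a carbon-nitrogen bond forms, a carbon-nitrogen bond breaks and a carbon-carbon double bond becomes a single bond; the other members are steps that start from two molecules, taken from a public data set and computed anew, that share this pattern. The class takes in which changing bonds share an atom and leaves out all else in a structure; in size the members go up to 10 non-hydrogen atoms.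

Which molecules meet? One partner, `CN(C)O`, is a hydroxylamine with both of its methyl groups on nitrogen, and that nitrogen bears no hydrogen. The other, `C=CN`, is vinylamine, an alkene with the amino group on one carbon and two hydrogens on the other.

Which bonds change, and between which atoms? C6-N4 breaks, and C6-C1 forms, which places the methyl group C6 on the methylene end. N4-C9 forms, which joins the nitrogen of the hydroxylamine to the carbon with the amino group. C9-C1 drops to a single bond.

What shape do the reacting atoms take at the saddle point? There C6, N4, C9 and C1 form a ring of four atoms.

What is new in the product, `[CH3:6][CH2:1][CH:9](N)[N:4](C)O`? C9 now holds two nitrogens, the amino group and N4, and C1 with C6 makes up an ethyl group on C9.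

On geometries from B3LYP-D3(BJ)/def2-SVP throughout: electronic energies in the gas phase, with barriers from the separated molecules. At B3LYP/def2-SVP this step's barrier is 82.9 kcal/mol, at B3LYP-D3(BJ)/def2-SVP 75.9 kcal/mol: a move by -7.0 kcal/mol. The 217 steps of its class computed alike show -7.1 kcal/mol in the median for that change, eight of ten between -9.3 kcal/mol and -5.9 kcal/mol: this step lies inside that span. What carries over to a next step computed alike is the barrier at B3LYP/def2-SVP plus the class's median, with an allowance of 2.2 kcal/mol, as an estimate of the barrier at B3LYP-D3(BJ)/def2-SVP: in the class itself that held for eight of ten or more of the steps. Taken as it is, this step's barrier at B3LYP/def2-SVP misses the one at B3LYP-D3(BJ)/def2-SVP by 7.0 kcal/mol; the class's median added gives a sum of 75.8 kcal/mol, 0.1 kcal/mol away: within the allowance. The 217 steps counted include this step.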